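Question: how does the carbon-bound nitroso compound `[H]/N=C/C(C)(C)N=O` rearrange to `[H]/N=C/[N+]([O-])=C(C)C`, and where along the path do the bonds change?

Start from what is drawn. In the labelled reactant `[H]/N=[CH:8]/[C:4](C)(C)[N:3]=[O:1]` the carbon C4 has four substituents: two methyl groups, the nitroso nitrogen N3 and the imine carbon C8. N3 is doubly bonded to the oxygen O1. C8 bears one hydrogen and is doubly bonded to a nitrogen that carries a hydrogen of its own. In the labelled product `[H]/N=[CH:8]/[N+:3]([O-:1])=[C:4](C)C` the imine carbon sits on N3, which has a formal positive charge, while O1 has a formal negative charge. C4 keeps its two methyl groups. The bond C4-C8 breaks. The bond C8-N3 forms. In the drawing, C4-N3 rises to a double bond and N3-O1 drops to a single bond. C8 thus moves from one atom to its neighbour, and C4, N3 and C8 make up a three-membered ring at the transition state, with O1 outside it.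

What would one expect from these structures alone? The forecaster pictured C8 bridging C4 and N3 while the old bond lengthens and the new one shortens. It reasoned that the two methyl groups would stabilise the electron deficiency developing at C4, and that O1 would take up the negative charge. The forecaster argued that the pi system of the migrating group should let it bind to both centres at once, so that it would not leave as a free fragment. With a single bridged arrangement and no plateau, the forecaster expected the two bonds to change together, the path to run in one stage and the transition state to be central. The forecaster judged that a robust carbon-carbon bond would be traded for a weaker carbon-nitrogen bond in a tight three-centre geometry, so the barrier should be high.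

Now the computed path, with two conventions stated beforehand. For the energies, barriers are counted from the minimum at the reactant end of the path; unless something else is named they are given in electronic energy, in the gas phase, at B3LYP-D3(BJ)/def2-SVP. For the bonding, bond orders are Wiberg bond orders in the IAO basis and charges are IAO charges.

Look at the three-atom unit at the reactant end of the stretch, and at the distance from C8 to N3 in particular: at 1% of the stretch of the path in which the bonds change the electronic energy at B3LYP-D3(BJ)/def2-SVP in the gas phase is 8.9 kcal/mol above the minimum at the reactant end of the path, with C8-N3 at 2.12 Å (bond order 0.07), C4-C8 at 1.57 Å (0.90).

Next comes the top of the path. The calculation finds a barrier in electronic energy above the minimum at the reactant end of the path at B3LYP-D3(BJ)/def2-SVP in the gas phase that comes to 37.6 kcal/mol. A single-point refinement on the same geometry yields a barrier in electronic energy above the minimum at the reactant end of the path at ωB97M-V/def2-TZVP//B3LYP-D3(BJ)/def2-SVP in the gas phase that comes to 41.5 kcal/mol. On the height, the blind forecast of 39.0 kcal/mol for the barrier in electronic energy above the minimum at the reactant end of the path at B3LYP-D3(BJ)/def2-SVP in the gas phase came out 1.4 kcal/mol too high, which counts as a hit.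

Where does this summit lie among the bond changes? The blind forecast that the transition state would be central holds: judged by how far the bond changes have come, the transition state is central.

How is the change distributed over the path? The forecast that the path would run in one stage holds: along the path the bonds change in one stage.

Turning to the sequence of the two bonds: the forecast that the two bonds would change together along the path is left without a verdict here.

Finally, look at the same three atoms at the product end of the stretch, where C8 stands next to N3: at 95% of the stretch of the path in which the bonds change the electronic energy at B3LYP-D3(BJ)/def2-SVP in the gas phase is 20.3 kcal/mol above the minimum at the reactant end of the path, with C8-N3 at 1.48 Å (bond order 0.91), C4-C8 at 2.22 Å (0.07).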